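Bonds to track in `CC(C)(C)[C:3]#[N+:2][N-:7]/[CH:10]=[C:8](/C)[CH3:6]>>CC(C)(C)/[CH:3]=[N:2]/[N:7]=[CH:10]\[C:8](C)=[CH2:6]`: H6-C3 forms and H6-C6 breaks. One hydrogen moves between two carbons. C6 is a methyl carbon on C8, and C8 carries a second methyl group. C8 is joined to C10, C10 to N7, N7 to N2 and N2 to C3, and C3 bears the tert-butyl group. On the right, C6-C8 rises to a double bond, C10-N7 rises to a double bond and C8-C10 drops to a single bond. N2-C3 is drawn triple on the left and double on the right.

The step drawn here, read from left to right, is a [1,6] shift of hydrogen from a methyl group, cis to the dipole on the far carbon of the vinyl group, to the nitrile carbon of an N-vinyl nitrile imine, giving an azine. This shift is one of two rival steps of this nitrile imine, and this record does not show it to beat the other, ring closure to a 4H-pyrazole.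

Open questions for me: how high is this step? Does that number stay put when the kind of energy changes? And from which point does the count start?

House rule for these notes: unless something else is named, barriers are counted from the reactant at its lowest located minimum and given in electronic energy, in the gas phase, at ωB97M-V/def2-TZVP//B3LYP-D3(BJ)/def2-SVP. The saddle point stands at a barrier that comes to 26.5 kcal/mol above the reactant at its lowest located minimum, in electronic energy at ωB97M-V/def2-TZVP//B3LYP-D3(BJ)/def2-SVP in the gas phase.

Now the kinds of energy, one at a time, starting from that bare electronic number. Zero-point energy comes next, and the step then shows a barrier that comes to 23.8 kcal/mol above the reactant at its lowest located minimum, in electronic energy with zero-point energy at ωB97M-V/def2-TZVP//B3LYP-D3(BJ)/def2-SVP in the gas phase. Going from electronic energy to electronic energy with zero-point energy at B3LYP-D3(BJ)/def2-SVP in the gas phase lowers the barrier, counted from the reactant at its lowest located minimum, by 2.7 kcal/mol. Enthalpy is the next kind, with a barrier that comes to 22.9 kcal/mol above the reactant at its lowest located minimum, in enthalpy at ωB97M-V/def2-TZVP//B3LYP-D3(BJ)/def2-SVP in the gas phase. Going from electronic energy to enthalpy at B3LYP-D3(BJ)/def2-SVP in the gas phase lowers the barrier, counted from the reactant at its lowest located minimum, by 3.6 kcal/mol. For free energy the calculation has a barrier that comes to 26.3 kcal/mol above the reactant at its lowest located minimum, in free energy (harmonic, 1 atm) at ωB97M-V/def2-TZVP//B3LYP-D3(BJ)/def2-SVP in the gas phase. Going from electronic energy to free energy (harmonic, 1 atm) at B3LYP-D3(BJ)/def2-SVP in the gas phase moves the barrier, counted from the reactant at its lowest located minimum, by 0.2 kcal/mol: the two values count as about the same. Low modes can be treated another way, which yields a barrier that comes to 25.3 kcal/mol above the reactant at its lowest located minimum, in free energy (low modes after Grimme, 1 atm) at ωB97M-V/def2-TZVP//B3LYP-D3(BJ)/def2-SVP in the gas phase. Going from electronic energy to free energy (low modes after Grimme, 1 atm) at B3LYP-D3(BJ)/def2-SVP in the gas phase lowers the barrier, counted from the reactant at its lowest located minimum, by 1.2 kcal/mol.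

A standard state is the reference pressure or concentration at which a species' free energy is quoted, and for a dissolved species it is a fixed concentration. In the concentration standard state the step has a barrier that comes to 26.3 kcal/mol above the reactant at its lowest located minimum, in free energy (harmonic, 1 M) at ωB97M-V/def2-TZVP//B3LYP-D3(BJ)/def2-SVP in the gas phase. With the low-mode treatment in that same state, the step shows a barrier that comes to 25.3 kcal/mol above the reactant at its lowest located minimum, in free energy (low modes after Grimme, 1 M) at ωB97M-V/def2-TZVP//B3LYP-D3(BJ)/def2-SVP in the gas phase.

All of that counts from the reactant at its lowest located minimum. The path itself starts from a minimum of its own. Seen from there, the saddle point has a barrier that comes to 21.7 kcal/mol above the minimum at the reactant end of the path, in electronic energy at ωB97M-V/def2-TZVP//B3LYP-D3(BJ)/def2-SVP in the gas phase.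

Where does the step lead? The step has a reaction energy of -22.9 kcal/mol between the minima at the two ends of the path, in electronic energy at B3LYP-D3(BJ)/def2-SVP in the gas phase. The step shows a reaction energy of -29.1 kcal/mol between the minima at the two ends of the path, in electronic energy at ωB97M-V/def2-TZVP//B3LYP-D3(BJ)/def2-SVP in the gas phase.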